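Student: If somebody sees only the drawn structures of this rearrangement, how close can they come to its barrier and to the geometry of its transition state?

Let us begin with what the forecaster could see, and what not. It had the reactant `C[CH:8]([C-:6]=[NH2+:5])/[C:2](N)=C\N` and the product `C/[CH:8]=[C:6](\[C:2](N)=C/N)[NH2:5]`, the list of bonds that change, and the method to be used. It had no energy, no length and no bond order from the calculation.

The drawings already say what has to happen. In the reactant, C8 is a saturated carbon that carries a methyl group, the carbon C2 of the diaminovinyl unit, and C6. C6 is drawn with a negative formal charge and a double bond to N5, which is drawn with a positive one. In the product, C2 sits on C6. So C2-C8 breaks and C2-C6 forms, and C2 moves from one carbon to its neighbour. C6-C8 rises to a double bond, and C6-N5 drops to a single bond. The three carbons C2, C6 and C8 make up the three-membered ring of the migration, and N5 stands outside it.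

Now the reasoning. The forecaster pictured C6 as a carbene centre with a lone pair and an empty orbital. It reasoned that the amino nitrogen N5 would feed into that empty orbital and make C6 a reluctant receiver of the migrating carbon. The forecaster argued that C2-C8 would therefore have to weaken ahead of much new bonding to C6, which should push the barrier up. Against that, the forecaster thought that the pi electrons of the amino-bearing vinyl carbon could help it to bridge, which should bring the barrier down again. For the position, the forecaster judged that the conjugated product would lie below the carbene, so that the transition state should not come late, and it guessed a central one. For the geometry, the forecaster expected both partial bonds of the bridge to be stretched, with the breaking bond still expected to be the shorter of the two.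

Then the calculation, starting with the geometry. At the start, the optimised structure has C2-C8 at 1.52 Å at the reactant end of the path. At the saddle point the same bond appears as C2-C8 at 1.83 Å at the transition state. The forecast of 1.90 Å for C2-C8 was 0.07 Å too long, which counts as a hit. The other arm of the bridge is found as C2-C6 at 1.59 Å, and once the migration is over the structure has C2-C6 at 1.48 Å at the product end of the path. On this arm, the blind forecast of 2.05 Å for C2-C6 at the transition state was 0.46 Å too long. Side by side, C2-C6 at the transition state, 1.59 Å, is shorter than C2-C8, 1.83 Å. So the guess that the breaking bond would be the shorter one does not hold.

How far has each bond come? A word on terms: by bond order is meant the Wiberg bond order in the IAO basis, by charge the IAO charge, at B3LYP-D3(BJ)/def2-SVP. By this count, C2-C6 stands at 76% of its change in bond order at the transition state, while C2-C8 stands at 49% of its change in bond order. The guess that C2-C8 would weaken ahead of much new bonding to C6 therefore does not hold. The two bonds that only change their order show up as C6-C8 with a bond order of 1.30 and C6-N5 with a bond order of 1.11. For the pair in the bridge, the two forming and breaking bonds have made 62% of their change in bond order on average. As to where on the path the saddle point lies, the blind forecast that the transition state would be central does not hold: the transition state is late.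

Only the energies remain. Here energies are given in electronic energy at ωB97M-V/def2-TZVP//B3LYP-D3(BJ)/def2-SVP in the gas phase, unless something else is named, and a barrier is counted from the minimum at the reactant end of the path. Across the whole step the calculation finds a reaction energy of -33.3 kcal/mol in electronic energy between the minima at the two ends of the path at ωB97M-V/def2-TZVP//B3LYP-D3(BJ)/def2-SVP in the gas phase. The climb to the bridged structure comes out as a barrier of 32.0 kcal/mol in electronic energy above the minimum at the reactant end of the path at ωB97M-V/def2-TZVP//B3LYP-D3(BJ)/def2-SVP in the gas phase. Concerning that height, the blind forecast of 28.0 kcal/mol for the barrier in electronic energy above the minimum at the reactant end of the path at ωB97M-V/def2-TZVP//B3LYP-D3(BJ)/def2-SVP in the gas phase was 4.0 kcal/mol too low.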